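The chloro member: `O=[C:6]=[CH:2]Cl.COC(=O)OC[CH:3]=[O:5]>>COC(=O)OC[C@H:3]1[C@@H:2](Cl)[C:6](=O)[O:5]1`. The fluoro member: `O=[C:6]=[CH:2]F.COC(=O)OC[CH:3]=[O:5]>>COC(=O)OC[C@@H:3]1[C@H:2](F)[C:6](=O)[O:5]1`.

Each of the two reactions drawn here, read from left to right, is a [2+2] cycloaddition of a ketene with a carbonyl compound to a beta-lactone.

The chloro member and the fluoro member share one partner, an aldehyde. Its carbonyl carbon C3 is double-bonded to O5 and also bears a hydrogen and a methylene carbon, and that methylene carbon is tied through oxygen to a methyl carbonate group. This side chain has no bond that forms or breaks in the drawing. The other partner is a ketene: C6 is double-bonded to its own oxygen and to C2, and C2 carries one hydrogen and a halogen. In both reactions two bonds form, C2-C3 and C6-O5. C2-C6 drops to a single bond, and C3-O5 drops to a single bond. The one group that changes is the halogen on C2: the chloro member has chlorine there, the fluoro member has fluorine. C2 is one end of the new C2-C3 bond, and the halogen stands directly on that reacting atom. Each product is a beta-lactone, a four-membered ring of three carbons and one oxygen. In that ring, C6 keeps its oxygen as a carbonyl group, C2 holds the halogen and C3 holds the side chain.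

Every barrier below is an electronic energy at B3LYP-D3(BJ)/def2-SVP; a gap is called only where it is larger than 1.0 kcal/mol; the two barriers have the same kind of zero: the separated molecules; each structure is the one optimised in the gas phase, with the solvent model added by a single-point calculation.

For the chloro member the barrier in the gas phase is 13.1 kcal/mol, for the fluoro member it is 9.7 kcal/mol: the fluoro member has the lower barrier, by 3.4 kcal/mol.

The barriers in a conductor-like polarizable continuum model of toluene are 14.3 kcal/mol for the chloro member and 10.6 kcal/mol for the fluoro member: the fluoro member has the lower barrier, by 3.7 kcal/mol.

The change from the gas phase to the conductor-like model of toluene moves the chloro member's barrier by +1.2 kcal/mol and the fluoro member's by +0.9 kcal/mol; taken as the fluoro member's barrier less the chloro member's, the gap is -3.4 kcal/mol in the gas phase and -3.7 kcal/mol in the conductor-like model of toluene, a move of 0.3 kcal/mol.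

Over 458 counted pairs, made of 356 reactions of this class, the same change of medium moves a barrier by 0.5 kcal/mol in the median and a pair's gap by 0.3 kcal/mol, sizes without sign; eight of ten gaps move by 0.7 kcal/mol or less; of the 335 pairs whose gap is called in the gas phase, the order in the conductor-like model of toluene is the same in 318, the reverse in none and too close to call in 17; the count takes in this pair too.

For a further pair of this class, take the gap in the gas phase as the estimate of the gap in the conductor-like model of toluene, usually to within 0.7 kcal/mol; a single barrier moves further, though by less than twice as much: 0.5 kcal/mol in the median against 0.3 kcal/mol; what is counted is what the change of medium does to a pair's gap, not the error of the continuum model.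

This pair's own move of the gap, 0.3 kcal/mol, lies within the 0.7 kcal/mol that covers eight cases of ten; the pair's order holds: the fluoro member has the lower barrier in the gas phase and in the conductor-like model of toluene.

How often such an estimate holds was counted on some computed cases of the class; for further cases it may hold less often.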